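`C[O:2][NH:6][N:1](C)[NH2:9]`

Start with what sits on the two central nitrogens. N6 carries one hydrogen and the methoxy group, bound through O2. N1 carries a methyl group and the amino group, whose nitrogen is N9. A single bond joins N1 and N6 on both sides of the reaction, which reads `C[O:2][NH:6][N:1](C)[NH2:9]>>C[O:2][N:1](C)[NH:6][NH2:9]`. Comparing the two sides, N6-O2 breaks and N1-N9 breaks, while N1-O2 forms and N6-N9 forms. The methoxy group and the amino group have simply traded places across the bond between N1 and N6. At the transition state the reacting atoms N1, N6, O2 and N9 form a ring of four atoms.

The forecaster pictured a double shift with both groups crossing that same bond in a single event. The forecaster reasoned that stretching two bonds at once would be costly. It reasoned that N6-O2 would be the weakest bond involved and that oxygen would bridge most readily. The forecaster expected N6-O2 to stretch first and O2 to slide toward N1, with N9 moving across only once O2 was largely bridged. That lag should give a path in two recognisable stages. The forecaster judged reactant and product to be the same kind of compound and expected them to lie close in energy. It concluded that the transition state should be central.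

Now to the path itself. Barriers are counted from the minimum at the reactant end of the path; unless something else is named they are given in electronic energy, in the gas phase, at B3LYP-D3(BJ)/def2-SVP. By bond order is meant the Wiberg bond order in the IAO basis, by charge the IAO charge.

Look at the four reacting bonds on the climb: 25% into the stretch of the path in which the bonds change, the electronic energy at B3LYP-D3(BJ)/def2-SVP in the gas phase stands at 62.5 kcal/mol above the minimum at the reactant end of the path; N6-N9 is 1.85 Å long (bond order 0.29), N1-O2 is 2.22 Å long (0.03), N1-N9 is 1.57 Å long (0.91), N6-O2 is 1.88 Å long (0.62). The forecast that N9 would move across only once O2 was largely bridged does not hold: N6-N9 is already forming here, while N1-O2 has barely begun.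

Where does the transition state lie? The transition state lies at 50% of the stretch of the path in which the bonds change. The blind forecast that the transition state would be central holds: judged by how far the bond changes have come at the transition state, 51% on average (under 40% early, over 60% late), the transition state is central; the per cent of the stretch says where it lies on the way, which is another measure.

How high is that saddle point? The climb comes out as a barrier of 88.8 kcal/mol in electronic energy above the minimum at the reactant end of the path at ωB97M-V/def2-TZVP//B3LYP-D3(BJ)/def2-SVP in the gas phase. Beside it stands a barrier of 84.9 kcal/mol in electronic energy above the minimum at the reactant end of the path at B3LYP-D3(BJ)/def2-SVP in the gas phase. The blind forecast of 48.0 kcal/mol for the barrier in electronic energy above the minimum at the reactant end of the path at B3LYP-D3(BJ)/def2-SVP in the gas phase lies 36.9 kcal/mol under the calculated value.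

Do the bonds change in one go or in turn? The blind forecast that the path would run in two stages does not hold: along the path the bonds change in one stage. As for the two bonds at O2, the forecast that N6-O2 would change before N1-O2 along the path holds: along the path N1-O2 lags behind N6-O2. In the calculation, N6-O2 is half changed at 36% of the stretch of the path in which the bonds change, while N1-O2 is half changed at 65% of that stretch.

The bonds to watch then are N1-O2 and N1-N9: 96% into the stretch of the path in which the bonds change, the electronic energy at B3LYP-D3(BJ)/def2-SVP in the gas phase stands at 36.0 kcal/mol above the minimum at the reactant end of the path; N6-N9 is 1.44 Å long (bond order 0.99), N1-O2 is 1.77 Å long (0.79), N1-N9 is 2.04 Å long (0.09), N6-O2 is 2.24 Å long (0.02). The point at 96% of that stretch is not the path's end: its energy stands 36.2 kcal/mol above the minimum at the product end of the path. The calculation gives a reaction energy in electronic energy between the minima at the two ends of the path at B3LYP-D3(BJ)/def2-SVP in the gas phase that comes to -0.2 kcal/mol.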